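`C/[N:1]=[N+:9](\C)[N-:3]C(=O)C(F)(F)F.Cl[C:7]#[CH:5]>>C[N:1]1[N:9](C)[N:3](C(=O)C(F)(F)F)[C:7](Cl)=[CH:5]1`

`C/[N:1]=[N+:9](\C)[N-:3]c1cccc(Cl)c1.Cl[C:7]#[CH:5]>>C[N:1]1[N:9](C)[N:3](c2cccc(Cl)c2)[C:7](Cl)=[CH:5]1`

Taken from left to right as drawn, the one reaction is a 1,3-dipolar cycloaddition of an azimine to an alkyne and so is the other.

The single change between the two structures lies on N3: in the trifluoroacetyl member this nitrogen carries a trifluoroacetyl group, in the 3-chlorophenyl member a 3-chlorophenyl group. On the left-hand side of each reaction stand two molecules. One is the azimine, a chain of three nitrogens, N1, N9 and N3, with a methyl group on N1 and another on N9; N1 and N9 are joined by a double bond, N9 has a formal positive charge and N3 a formal negative charge. The other is chloroethyne, whose C7 bears the chlorine and whose C5 bears the hydrogen. On the right-hand side of each stands one molecule, a five-membered ring of N1, N9, N3, C7 and C5. In both members two bonds form, N1-C5 and N3-C7, and they close that ring. N1-N9 drops to a single bond, and C5-C7, drawn triple on the left, is drawn double on the right. The formal charges on N9 and N3 are gone. The changed group stands directly on N3, one of the atoms whose bonds change, on both sides of each reaction. Its point of attachment is the carbonyl carbon of the trifluoroacetyl group and a ring carbon of the 3-chlorophenyl group. The three fluorines of the one group and the meta chlorine of the other stand further off.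

The same structures, those optimised at B3LYP-D3(BJ)/def2-SVP, are used at both levels; both reaction energies are defined alike: the difference between the separate, relaxed molecules of the two sides, with the left-hand side subtracted; reaction energies are ranked with their signs, the more negative being the lower, and not ranked at 1.0 kcal/mol or less apart; what is compared throughout is the electronic reaction energy in the gas phase.

The trifluoroacetyl member has a reaction energy of -59.7 kcal/mol at M06-2X/def2-TZVP, the 3-chlorophenyl member one of -65.8 kcal/mol: a difference of 6.1 kcal/mol, and the 3-chlorophenyl member lies lower.

For the reaction energy at ωB97M-V/def2-TZVP the calculation returns -63.2 kcal/mol for the trifluoroacetyl member and -69.5 kcal/mol for the 3-chlorophenyl member, so that the 3-chlorophenyl member lies 6.3 kcal/mol lower.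

Subtracting the trifluoroacetyl member's reaction energy from the 3-chlorophenyl member's gives the energy of a formal exchange: the 3-chlorophenyl member's reaction forwards, the trifluoroacetyl member's backwards.

As the level changes, the trifluoroacetyl member's reaction energy shifts by -3.5 kcal/mol, the 3-chlorophenyl member's by -3.7 kcal/mol; the difference was -6.1 kcal/mol and becomes -6.3 kcal/mol: a change of 0.2 kcal/mol.

In this class, where 570 pairs of 377 reactions are counted, 0.3 kcal/mol is the median size of a difference's change, 2.8 kcal/mol that of a reaction energy's shift; in eight pairs out of ten the change is 0.7 kcal/mol or less; ranking is possible at M06-2X/def2-TZVP for 473 pairs: at ωB97M-V/def2-TZVP the ranking comes out the same in 444, opposite in none, too close to call in 29; this pair was itself counted.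

If a further pair from the class is to be judged, the difference at M06-2X/def2-TZVP is kept as the estimate at ωB97M-V/def2-TZVP, with 0.7 kcal/mol either way covering eight cases out of ten; the lower member stays the lower in 444 of 473 pairs that can be ranked; one reaction energy alone shifts by 2.8 kcal/mol in the median, at least double the 0.3 kcal/mol of a difference; what is measured is the change of level, not the error of either level.

In this pair the difference changes by 0.2 kcal/mol, within the rule's 0.7 kcal/mol; the ranking is the same both times: the 3-chlorophenyl member lies lower at M06-2X/def2-TZVP and at ωB97M-V/def2-TZVP.

How often such an estimate holds was counted on some computed cases of the class; for further cases it may hold less often.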